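Begin with what the drawing alone can vouch for: `C[N:6]1[C@H](C[C@H](O[C@H]2O[C@H](CN)[C@H]([C@@H]([C@H]2N)O)O)[C@@H](N)CC1)CO.[CH3:9][Cl:3]>>O[C@@H]1[C@H](O[C@@H]([C@@H]([C@H]1O)N)O[C@@H]1[C@H](CC[N+:6](C)([C@@H](CO)C1)[CH3:9])N)CN.[Cl-:3]`. In the substrate, N6 bears a methyl group and two ring carbons; one of these is a methylene, and the other carries a hydroxymethyl group. In the chloromethane, C9 bears three hydrogens and Cl3. Comparing the two sides of the drawing, N6-C9 forms and C9-Cl3 breaks. In the product, N6 carries a formal positive charge and two methyl groups, and Cl3 stands as chloride. The change drawn is a halide displacement at carbon by a tertiary amine.

A careful reader now has questions about any figure quoted as "the barrier" of this step. Which kind of energy is it? From which zero is it counted? Everything below keeps to the setting: gas-phase electronic energy, with barriers counted from the separate molecules, except where stated. Behind both energies and geometries stands a neural network potential, OrbMol v2.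

How high is the saddle point in those terms? The computation returns a barrier of 28.7 kcal/mol, in electronic energy, above the separate molecules. The path was traced from one initial conformer.

Electronic energy is one kind only. What about free energy, where the softest vibrations need a treatment of their own? In the treatment of low modes after Grimme, each vibration's entropy lies between that of a harmonic oscillator and that of a free rotor, closer to the rotor the softer the vibration, while zero-point energy and enthalpy stay harmonic. For this kind of energy, the saddle point stands at a barrier of 42.9 kcal/mol, in free energy (low modes treated after Grimme, at 298 K and 1 atm), above the separate molecules. What does the change of kind amount to? In free energy, the barrier from the separate molecules stands 14.2 kcal/mol above its value in electronic energy.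

One question remains: is the separated pair of molecules the only sensible zero? The two partners also offer a second one, the minimum in which they lie side by side. How far apart are those two zeros? The electronic barrier is 3.0 kcal/mol higher from the complex of both partners than from the separated molecules. The saddle point then stands at a barrier of 31.7 kcal/mol, in electronic energy, above the complex of the two partners. The same count in free energy gives a barrier of 35.4 kcal/mol, in free energy, above the partners' complex. The potential was built to copy ωB97M-V with def2-TZVPD.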